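Student: How high is the barrier when the methyl group of `Cc1c[nH]c(C)c1` hops to the neighbouring ring carbon, and what does the transition state look like?

Tutor: Let us begin where a forecaster began who saw only the drawn structures and no number. The forecaster pictured a bridged arrangement in which the migrating methyl carbon would be partly bonded to both ring carbons. To follow that, look at the labelled reaction, `Cc1c[c:3]([CH3:7])[cH:2][nH]1>>C[C+]1C=[C-:3][C@@H:2]([CH3:7])N1`. The methyl carbon C7 starts on the ring carbon C3. The neighbour of C3 is C2, which carries one hydrogen and is joined to the ring nitrogen. C3-C7 breaks. C7-C2 forms. In the product `C[C+]1C=[C-:3][C@@H:2]([CH3:7])N1` the carbon C2 has four single bonds, C3 is drawn with a negative formal charge, and the ring carbon on the other side of the nitrogen is drawn with a positive one. The three reacting atoms C2, C3 and C7 make up a ring of three atoms at the transition state.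

Now the forecaster's reasoning about the cost. The forecaster reasoned that the ring would give up the stabilisation of its cyclic pi system. It reasoned that a separated pair of charges would have to be built in the ring, so the product should lie high above the reactant. The forecaster argued that the methyl group would bring no lone pair and no pi system to help the bridging. On the barrier the forecaster expected a very high value.

On the geometry, the forecaster expected both changing bonds to be stretched beyond an ordinary single bond. It expected the breaking bond to be the longer of the two. The forecaster reasoned that a strongly uphill step should have a product-like transition state, so it guessed a late one.

Then the calculation. For the geometry, the reference points are C3-C7 measuring 1.50 Å at the reactant end of the path and C7-C2 measuring 1.53 Å at the product end of the path. At the saddle point, C7-C2 at the transition state, 1.82 Å, is shorter than C3-C7, 1.93 Å. To speak of how far each bond has come we need a convention: by bond order is meant the Wiberg bond order in the IAO basis, by charge the IAO charge, at B3LYP-D3(BJ)/def2-SVP. The calculation gives C7-C2 with a bond order of 0.57 at the transition state and C3-C7 with a bond order of 0.44. In terms of progress, C7-C2 has covered 57% of the way to its product bond order, and C3-C7 has covered 59% of the way to its product bond order. The calculation also finds that C3-C7 and C7-C2 are about equally far along at the transition state, and along the path the bonds change in one stage. The charges at the three atoms can be followed too. On the carbon that is left behind, the calculation gives -0.04 e on C3 at the reactant end of the path and -0.29 e on C3 at the transition state.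

Now your question about the height. One convention comes with it: unless something else is named, an energy here is an electronic energy at ωB97M-V/def2-TZVP on geometries from B3LYP-D3(BJ)/def2-SVP in the gas phase, and a barrier is counted from the minimum at the reactant end of the path. The calculation gives a reaction energy of 60.3 kcal/mol in electronic energy between the minima at the two ends of the path at ωB97M-V/def2-TZVP//B3LYP-D3(BJ)/def2-SVP in the gas phase. For the climb itself, on this one geometry the barrier in electronic energy above the minimum at the reactant end of the path in the gas phase comes to 90.7 kcal/mol at B3LYP-D3(BJ)/def2-SVP, 87.0 kcal/mol at M06-2X/def2-TZVP and 85.6 kcal/mol at ωB97M-V/def2-TZVP.

That leaves the guesses, one at a time. On the forming bond: the blind forecast of 1.90 Å for C7-C2 at the transition state came out 0.08 Å too long, which counts as a hit. On the breaking bond: the forecast of 2.05 Å for C3-C7 came out 0.12 Å too long, which counts as a hit. On the place of the saddle point along the path: the blind forecast that the transition state would be late does not hold: the saddle point is central. On the height of the climb: the blind forecast of 65.0 kcal/mol for the barrier in electronic energy above the minimum at the reactant end of the path at ωB97M-V/def2-TZVP//B3LYP-D3(BJ)/def2-SVP in the gas phase came out 20.6 kcal/mol too low.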